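Start with the groups on the reacting atoms, as drawn in `[CH:4]#[N+:6][CH2-:1].CN(C)C(=O)[C:2]1=[CH:8]CCC1>>CN(C)C(=O)[C@@:2]12CCC[C@@H:8]1[CH:4]=[N:6][CH2:1]2`. C2 carries the dimethylamide group through its carbonyl carbon, and C8 carries one hydrogen. As drawn, from left to right, this step is a 1,3-dipolar cycloaddition of a nitrile ylide to an alkene. The nitrile ylide `[CH:4]#[N+:6][CH2-:1]` is a chain of three atoms: C4 has one hydrogen and a triple bond to N6, N6 has a formal plus charge, and C1 is a methylene end with a formal minus charge. The alkene `CN(C)C(=O)[C:2]1=[CH:8]CCC1` is a cyclopentene with C2 and C8 as its double-bonded ring atoms, and three methylene groups link C8 back round to C2. Two bonds form, C4-C8 and C1-C2, and C8-C2 drops to a single bond. The product `CN(C)C(=O)[C@@:2]12CCC[C@@H:8]1[CH:4]=[N:6][CH2:1]2` has a new five-membered ring of C1, C2, C8, C4 and N6, fused to the carbocycle along C8-C2. C2 is now a quaternary carbon bearing the dimethylamide group, C8 is a saturated ring-fusion carbon, C4 is an imine carbon double-bonded to N6, and C1 is a ring methylene between N6 and C2. Electronic energies in the gas phase, barriers from the separated molecules; both levels on geometries from B3LYP-D3(BJ)/def2-SVP. 12.0 kcal/mol at B3LYP/def2-SVP, 2.2 kcal/mol at B3LYP-D3(BJ)/def2-SVP: this step's barrier moves by -9.8 kcal/mol between the two. In its class 250 steps are computed alike, median move -7.2 kcal/mol; eight of ten moves range from -8.7 kcal/mol to -6.1 kcal/mol: this step lies under the lower end of that span. What carries over to a next step computed alike is the barrier at B3LYP/def2-SVP plus the class's median, with an allowance of 1.5 kcal/mol, as an estimate of the barrier at B3LYP-D3(BJ)/def2-SVP: the sum lay that near in eight of ten or more of the steps counted. This step itself: 12.0 kcal/mol at B3LYP/def2-SVP against 2.2 kcal/mol at B3LYP-D3(BJ)/def2-SVP, 9.8 kcal/mol apart; with the median added 4.8 kcal/mol, 2.6 kcal/mol apart: outside the allowance. This step does not belong to the 250 steps counted.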